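Which bonds change in each of the two reactions below, and what does the calculation give for each?

The first reaction runs `CC([N:5]=[CH2:9])[CH:10]=[C:11]=[CH2:4]>>C[C@@H]1[N+:5](=[CH2:9])[C:11](=[CH2:4])[CH-:10]1`. In the reactant, N5 is the nitrogen of an imine, joined by a double bond to C9, a methylene end. C10, C11 and C4 are the three carbons of an allene: C10 is the end that holds one hydrogen, C11 is the central carbon with two double bonds and no hydrogen, and C4 is the methylene end. An unlabelled carbon links these two groups; it bears a methyl group and one hydrogen, with N5 on one side and C10 on the other. The molecule thus has six carbons and one nitrogen, in an open chain with one branch at the linking carbon. One bond forms, N5-C11, and it joins the imine nitrogen to the central carbon of the allene. No bond breaks. The new link closes a ring of four atoms: N5, C11, C10 and the carbon with the methyl group. C10-C11 drops to a single bond in the product as drawn. C4 remains a methylene end on C11, now outside the ring, and C9 remains a methylene end on N5, also outside the ring. The drawn product carries two formal charges: a plus on N5, which now has bonds to three carbons, and a minus on C10, a ring carbon that still holds its one hydrogen. So the neutral chain has become a neutral ring molecule with two opposite formal charges in it.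

The second reaction runs `N/[C:13](=[N:8]/[C:6]#[CH:15])[CH3:12]>>N[C:13]([N:8]=[C:6]=[CH2:15])=[CH2:12]`. Here C13 is the central carbon of an amidine unit: it holds an amino group, a double bond to N8 and a single bond to C12. C12 is the carbon of a methyl group, and H12 is one of its three hydrogens. N8 is the nitrogen at the other end of that double bond, and a single bond ties it to C6. C6 and C15 are the two carbons of a terminal alkyne: a triple bond joins them, and C15 bears one hydrogen. The molecule has four carbons and two nitrogens, and its chain runs from C12 through C13, N8 and C6 to C15, with the amino group as a branch at C13. One bond forms and one breaks, and H12 is in both: C12-H12 breaks and C15-H12 forms. H12 thus passes from the methyl carbon at one end of the chain to the alkyne carbon at the other end. At the transition state of the calculation the reacting atoms form a ring of six atoms: C15, H12, C12, C13, N8 and C6. Along the chain the drawn bonds then shift: C12-C13 rises to a double bond, C13-N8 drops to a single bond, and N8-C6 rises to a double bond. The triple bond C6-C15 becomes a double bond. At the end C12 is a methylene end on C13, and C15 is a methylene end on C6, with H12 as one of its two hydrogens. C13 holds its amino group throughout, and the product is an open chain with no formal charges, just as the reactant is.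

Read side by side, the drawings share some features. Each reactant is a neutral open chain with a nitrogen doubly bonded to a carbon and a run of multiple bonds between carbons at one end. In each reaction the carbon that gains the new bond belongs to that run: the centre of the allene in the first reaction, the hydrogen-bearing end of the alkyne in the second. Both products hold a methylene group on a carbon bonded to nitrogen. The new bond in the first reaction joins nitrogen to carbon and makes a ring, while the new bond in the second reaction joins hydrogen to carbon and leaves a chain. The first product carries formal charges, and the second carries none. The second reaction spends its methyl group as a source of hydrogen, and the first reaction leaves its methyl group in place on the ring.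

Across the two drawings, in the second reaction a hydrogen is among the atoms whose bonds form or break, in the first reaction none is; both start from one molecule and end as one; the two are paired because their electronic barriers lie within 5.0 kcal/mol, their heavy atoms within three, they share no molecule and are not of one class. Among the unnamed atoms are the amino group of the second reaction and the methyl group of the first reaction.

All barriers here stand at ωB97M-V/def2-TZVP on geometries from B3LYP-D3(BJ)/def2-SVP in the gas phase; each barrier is counted from the minimum at the reactant end of the path. Zero-point and thermal terms come from a frequency calculation at B3LYP-D3(BJ)/def2-SVP, at 298.15 K. For the first reaction, in kcal/mol: 47.9 in electronic energy, 46.6 with zero-point energy, 46.1 as an enthalpy, 47.9 as a free energy (harmonic, 1 atm), 47.4 as a free energy (low modes after Grimme, 1 M). The second reaction's barrier in kcal/mol: electronic energy 51.8; with zero-point energy 48.6; enthalpy 47.8; free energy (harmonic, 1 atm) 50.0; free energy (low modes after Grimme, 1 M) 49.7.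

The left-hand structure of each drawing ends in a run of multiple bonds between carbons. A move of the standard state from 1 atm to 1 M changes neither free-energy barrier: one species goes in and one saddle point comes out in each reaction. What is left of the last step once the standard state is set aside, -0.5 in the first reaction and -0.3 kcal/mol in the second, is the low modes' treatment after Grimme. In electronic energy the second reaction's barrier is the higher by 3.9 kcal/mol, in free energy (low modes after Grimme, 1 M) by 2.3 kcal/mol: the gap has shrunk by 1.6 kcal/mol. Zero-point energy changes the first reaction's barrier less the second's by +1.9, the step to enthalpy by +0.3, the step to free energy by -0.4 and the last step by -0.2 kcal/mol: +1.6 kcal/mol in all, from -3.9 kcal/mol in electronic energy to -2.3 kcal/mol in free energy (low modes after Grimme, 1 M); a plus raises the first reaction's barrier against the second's. The largest of the four parts is that of zero-point energy; among pairs of this kind (a hydrogen at the changing bonds in one reaction alone; both from one molecule to one) drawn as this one is, computed alike, in which one step leads at all, it is that step in 74 of every 100. With zero-point energy the second reaction's barrier changes by -3.2 and the first reaction's by -1.3 kcal/mol: the lower step, by 1.9 kcal/mol, is the second reaction's.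

C12-H12 is a carbon-hydrogen bond of the methyl group on C13, and it breaks in the second reaction as drawn. The first reaction has nine modes above 2,500 cm-1 in the reactant and nine at the saddle point; the second has six and five; in both the first count equals the number of bonds to hydrogen atoms; the second reaction has one such mode fewer at its saddle point and one bond to hydrogen that breaks, C12-H12; the first reaction has none fewer and none that breaks. Taking the bonds to hydrogen in both molecules apart from everything else, the modes above 2,500 cm-1 move the first reaction's barrier by +0.5 and the second's by -4.5 kcal/mol: the second reaction's part is the lower by 5.0 kcal/mol; all other modes together move the first's by -1.8 and the second's by +1.3 kcal/mol. Of the two drawn reactions, one moves a hydrogen from carbon to carbon, and in this pair, as in 79 of 100 of its kind, the lower zero-point step is that of the reaction with a hydrogen among the atoms whose bonds form or break; here every pair of the kind is counted, whichever step leads, and only the two zero-point steps are compared. Stretches of bonds to hydrogen make up the modes above 2,500 cm-1; the second reaction's saddle point has one such stretch fewer than the reactant, that of the bond to hydrogen that breaks, and that stretch's zero-point energy comes off the barrier; the modes above 2,500 cm-1 put 5.0 kcal/mol between the two zero-point steps, and all other modes together take back 3.1 kcal/mol of it.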